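In `N[N:5](N)[C:7](=[O:9])[CH:3]=[CH2:6]>>N[N:5](N)[CH2:6][CH:3]=[C:7]=[O:9]` one bond has to be made, N5-C6, and one has to be broken, N5-C7. The steps of its class are taken from two public data sets and computed anew: those in which the same pattern of bonds between the same elements forms, breaks and changes in order.

The starting material is an amide of acrylic acid, and its nitrogen is the odd part: N5 carries the acyl carbon C7 and two amino groups, which gives three nitrogens in a row with N5 in the middle. The acyl carbon C7 holds the oxygen O9 through a double bond and is joined to a vinyl group. Within that vinyl group, the inner carbon C3 bears one hydrogen and the terminal carbon C6 bears two. As drawn, C6 has no bond to nitrogen.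

The step is a shift within one molecule: N5, with both of its amino groups, moves from the acyl carbon to the terminal carbon of the vinyl group. C3-C6 drops to a single bond. C7-C3 rises to a double bond. C7-O9 is drawn as a double bond on both sides. No hydrogen changes its carbon, the two bonds from N5 to the amino nitrogens stay as drawn, and neither side carries a formal charge. At the saddle point, four of the five labelled atoms, N5, C7, C3 and C6, form a ring, and C7-O9 lies outside that ring.

The product is a ketene, and its amide link is gone. C7 now bears only C3 and O9, each through a double bond, C3 bears one hydrogen, and C6 is a methylene group between C3 and N5, which now bears C6 and the two amino groups.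

Barriers from the minimum at the reactant end of the path, in electronic energy, in the gas phase, on geometries optimised at B3LYP-D3(BJ)/def2-SVP. 57.0 kcal/mol at B3LYP/def2-SVP, 56.1 kcal/mol at B3LYP-D3(BJ)/def2-SVP: this step's barrier moves by -0.9 kcal/mol between the two. That move has a median of -0.4 kcal/mol in its class (181 steps computed alike) and runs from -1.1 kcal/mol to +0.1 kcal/mol in eight of ten: this step lies inside that span. The class's median move, -0.4 kcal/mol, is small: what counts on a next step of this class computed alike is the allowance: the barrier at B3LYP/def2-SVP with the median added came within 0.7 kcal/mol of the barrier at B3LYP-D3(BJ)/def2-SVP in eight of ten or more of these steps. For this step the sum is 56.6 kcal/mol and the barrier at B3LYP-D3(BJ)/def2-SVP 56.1 kcal/mol: 0.5 kcal/mol apart, within the allowance; without the median added the miss is 0.9 kcal/mol; this step is itself among the 181 steps counted.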